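Question: for the step below, how high is the barrier at each level of theory, and how far does each value stand from that of the level at which the geometries were optimised?

In `CC[C:2](=[O:1])/[C:3](C(=O)OC)=[C:5](/C)[O:6][C:4](C)=O>>CC/[C:2]([O:1][C:4](C)=O)=[C:3](\C(=O)OC)[C:5](C)=[O:6]`, C2 carries an ethyl group, is double-bonded to O1 and is joined to C3. C3 carries the methyl ester group and is double-bonded to C5. C5 carries a methyl group and O6, and O6 carries the acetyl group through its carbonyl carbon C4. On the right-hand side the acetyl group stands on O1, C2 keeps its ethyl group, and C5 keeps its methyl group and is double-bonded to O6.

As drawn, from left to right, this step is a 1,5-shift of an acyl group between the two oxygens of an enol ester of a 1,3-dicarbonyl compound.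

Reading the two sides against each other, O1-C4 forms and O6-C4 breaks in the same step. C2-C3 rises to a double bond and C5-O6 rises to a double bond. O1-C2 drops to a single bond and C3-C5 drops to a single bond.

The saddle point and the minima on both sides were optimised at B3LYP-D3(BJ)/def2-SVP in the gas phase, and every other level here is a single point on those geometries. What barrier does the geometry's own level give? What do the three other levels give for this saddle point? What reaction energy does each level assign to the step? And how far does each of the three barriers stand from the first?

In what follows, energies are given in electronic energy at B3LYP-D3(BJ)/def2-SVP in the gas phase, unless something else is named, and a barrier is counted from the reactant at its lowest located minimum.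

The step has a 10.2 kcal/mol barrier in electronic energy above the reactant at its lowest located minimum at B3LYP-D3(BJ)/def2-SVP in the gas phase. The first single point shows a 13.6 kcal/mol barrier in electronic energy above the reactant at its lowest located minimum at M06-2X/6-31G(d)//B3LYP-D3(BJ)/def2-SVP in the gas phase. The same functional with another basis set shows a 14.6 kcal/mol barrier in electronic energy above the reactant at its lowest located minimum at M06-2X/def2-TZVP//B3LYP-D3(BJ)/def2-SVP in the gas phase. The third single point shows a 13.2 kcal/mol barrier in electronic energy above the reactant at its lowest located minimum at ωB97X-D/6-311+G(d,p)//B3LYP-D3(BJ)/def2-SVP in the gas phase.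

Now the reaction energies. The step carries a 0.8 kcal/mol reaction energy in electronic energy between the separate, relaxed molecules of the two sides at B3LYP-D3(BJ)/def2-SVP in the gas phase. Next comes a 1.0 kcal/mol reaction energy in electronic energy between the separate, relaxed molecules of the two sides at M06-2X/6-31G(d)//B3LYP-D3(BJ)/def2-SVP in the gas phase. The other basis set brings a 1.2 kcal/mol reaction energy in electronic energy between the separate, relaxed molecules of the two sides at M06-2X/def2-TZVP//B3LYP-D3(BJ)/def2-SVP in the gas phase. The third single point brings a 1.2 kcal/mol reaction energy in electronic energy between the separate, relaxed molecules of the two sides at ωB97X-D/6-311+G(d,p)//B3LYP-D3(BJ)/def2-SVP in the gas phase.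

Now the shifts of the barrier, in the same order of levels. Going from B3LYP-D3(BJ)/def2-SVP to M06-2X/6-31G(d)//B3LYP-D3(BJ)/def2-SVP, in electronic energy in the gas phase, raises the barrier, counted from the reactant at its lowest located minimum, by 3.4 kcal/mol. For the other basis set, going from B3LYP-D3(BJ)/def2-SVP to M06-2X/def2-TZVP//B3LYP-D3(BJ)/def2-SVP, in electronic energy in the gas phase, raises the barrier, counted from the reactant at its lowest located minimum, by 4.3 kcal/mol. For the third single point, going from B3LYP-D3(BJ)/def2-SVP to ωB97X-D/6-311+G(d,p)//B3LYP-D3(BJ)/def2-SVP, in electronic energy in the gas phase, raises the barrier, counted from the reactant at its lowest located minimum, by 3.0 kcal/mol.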